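I have two computed barriers for this step; what do they tell me about it, and about a next step of its class?

Start with the groups as drawn in `C/[N:2]=[CH:1]/[C:7]([N+](=O)[O-])=[C:8](C)[CH3:4]>>C[NH:2]/[CH:1]=[C:7](/[N+](=O)[O-])[C:8](C)=[CH2:4]`: a nitro group sits on C7, bonded to both C1 and C8, and C8 carries two methyl groups, one of them the C4 methyl group that holds H4.

The step drawn here, read from left to right, is a [1,5] sigmatropic shift of hydrogen from a methyl group, cis to the imine carbon and facing the lone pair of nitrogen, to the nitrogen of a 1-azadiene, giving a dienamine.

Now take the reactant along its chain. N2 is double-bonded to C1, C1 is single-bonded to C7, and C7 is double-bonded to C8. N2 carries a methyl group and its lone pair, and C1 carries one hydrogen. C4 has three hydrogens, H4 among them.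

The H4-C4 bond breaks, and the new H4-N2 bond forms. C1-N2 drops to a single bond, and C7-C1 rises to a double bond. C8-C7 drops to a single bond, and C4-C8 rises to a double bond.

In the product, N2 bears the former H4 beside its methyl group, and C4 is a methylene end with two hydrogens.

Barriers from the reactant at its lowest located minimum, in electronic energy, in the gas phase, on geometries optimised at B3LYP-D3(BJ)/def2-SVP.

This step's barrier is 19.9 kcal/mol at B3LYP-D3(BJ)/def2-SVP and 21.6 kcal/mol at B3LYP-D3(BJ)/def2-TZVP: it moves by +1.7 kcal/mol.

Over 193 steps of the class, computed alike, that change has a median of +1.8 kcal/mol; its middle eight tenths run from +1.5 kcal/mol to +2.7 kcal/mol: this step lies inside that span.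

The barrier at B3LYP-D3(BJ)/def2-TZVP of a next step computed alike is estimated by its barrier at B3LYP-D3(BJ)/def2-SVP with the class's median added, give or take 0.9 kcal/mol: among the steps counted the allowance covered eight of ten or more.

This step's own barriers, 19.9 kcal/mol at B3LYP-D3(BJ)/def2-SVP and 21.6 kcal/mol at B3LYP-D3(BJ)/def2-TZVP, differ by 1.7 kcal/mol; adding the median gives 21.7 kcal/mol and leaves 0.1 kcal/mol: within the allowance.

This step belongs to the 193 steps counted.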